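`F[B-:9](F)([CH2:3][CH:6]=[CH2:4])[N+:2](CC1CCC1)=[CH2:1]`

Six atoms make up the ring in which the bonds change, and a sceptic counts them: B9, C3, C6, C4, C1 and N2, in that sequence around it. Each link deserves checking against the drawing: `F[B-:9](F)([CH2:3][CH:6]=[CH2:4])[N+:2](CC1CCC1)=[CH2:1]>>F[B:9](F)[N:2](CC1CCC1)[CH2:1][CH2:4][CH:6]=[CH2:3]`. The step drawn here, read from left to right, is a transfer of the allyl group from boron to the imine carbon within the adduct of an allylborane with an imine, over a ring of six, giving an aminoborane.

Check the left side. B9 carries two fluorines, N2 and C3, and it bears the formal negative charge. N2 bears the formal positive charge, is double-bonded to C1 and carries the cyclobutylmethyl group, which stands outside the ring. C3 is a methylene joined to C6, and C6 is double-bonded to the terminal carbon C4. Now the right side. B9 has lost C3 and keeps its two fluorines and N2, and neither B9 nor N2 carries a formal charge any more. C1 and C4 are joined, and the double bond now lies between C6 and C3. Read as a list of demands, the drawing says this: C4-C1 forms, C3-B9 breaks, N2-C1 drops to a single bond, C4-C6 drops to a single bond and C6-C3 rises to a double bond.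

A drawing carries no energies, and a sceptic wants the terms settled for every figure. Unless the sentence names something else, read every energy as electronic energy at B3LYP-D3(BJ)/def2-SVP in the gas phase and every barrier as measured from the minimum at the reactant end of the path. The path computed for this step runs through the boat saddle point. The bond orders are of Wiberg's kind, in the IAO basis and the charges are IAO charges.

Take the two drawn bonds at a point on the way: how far apart are C4 and C1, and what does C3-B9 measure? Once 26% of the stretch of the path in which the bonds change lies behind, the electronic energy at B3LYP-D3(BJ)/def2-SVP in the gas phase has come to 6.7 kcal/mol above the minimum at the reactant end of the path; C4-C1 measures 2.43 Å (bond order 0.16), C3-B9 measures 1.73 Å (0.74).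

Where, then, does the transition state lie? 47% of the stretch of the path in which the bonds change lies before the transition state. And how far have the bond changes come there? Judged by how far the bond changes have come at the transition state, 41% on average (under 40% early, over 60% late), the transition state is central; the per cent of the stretch says where it lies on the way, which is another measure.

How high does it stand? The calculation gives a barrier of 10.6 kcal/mol in electronic energy above the minimum at the reactant end of the path at B3LYP-D3(BJ)/def2-SVP in the gas phase, with a barrier of 14.9 kcal/mol in electronic energy above the minimum at the reactant end of the path at ωB97M-V/def2-TZVP//B3LYP-D3(BJ)/def2-SVP in the gas phase beside it. The path has a single stage.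

And at a point beyond the transition state, what do C4-C1 and C3-B9 measure? Once 98% of the stretch of the path in which the bonds change lies behind, the electronic energy at B3LYP-D3(BJ)/def2-SVP in the gas phase has come to 15.1 kcal/mol below the minimum at the reactant end of the path; C4-C1 measures 1.59 Å (bond order 0.94), C3-B9 measures 2.56 Å (0.06). At 98% of that stretch the path is not yet at its end: the energy there lies 10.3 kcal/mol above the minimum at the product end of the path. The step carries a -25.4 kcal/mol reaction energy in electronic energy between the minima at the two ends of the path at B3LYP-D3(BJ)/def2-SVP in the gas phase.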